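Student: What has to change when `[H][H]` adds to `[H]/N=C/C(C)=C=C`, and how high is the hill?

Begin with the drawing, `[H]/[N:9]=[CH:5]/[C:4](C)=[C:1]=C.[H][H]>>C=[CH:1]/[C:4](C)=[CH:5]\[NH2:9]`. The reactant `[H]/[N:9]=[CH:5]/[C:4](C)=[C:1]=C` has an imine nitrogen, N9, doubly bonded to C5. C5 is bonded to C4, which bears a methyl group. C4 is doubly bonded to C1, and C1 carries a second double bond to a terminal methylene carbon, so C1 is the middle carbon of an allene. The other reactant is the hydrogen molecule, Ha and Hb. In the product `C=[CH:1]/[C:4](C)=[CH:5]\[NH2:9]` both hydrogens sit on the chain. C1-Hb forms, N9-Ha forms, and Ha-Hb breaks. In between, N9-C5 drops to a single bond, C4-C5 rises to a double bond, and C4-C1 drops to a single bond. The terminal double bond on C1 is drawn the same on both sides. At the transition state the reacting atoms form a ring of six atoms.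

What would one expect from the structures alone? The forecaster reasoned that the strong bond of the hydrogen molecule would have to be largely broken before the two new bonds repaid much. It also reasoned that a short molecule would have to reach over a wide gap in the ring, so the barrier should be high. The forecaster thought that a polarized imine would ease this, with Ha expected to arrive proton-like at N9 and Hb hydride-like at C1. The forecaster pictured a well stretched hydrogen molecule beside a carbon-hydrogen contact only partly made, and it concluded that Ha-Hb would be the further along of these two.

The RGD1 data set reports no path followed from this saddle point at a DFT level; it assigned the saddle point to this reaction with a trained classifier. The saddle point and the energies are the set's: electronic energies at B3LYP-D3/TZVP in the gas phase, each side as the set optimised it, each molecule on its own. Ours, at B3LYP-D3(BJ)/def2-SVP on the set's geometries, are the bond orders (Wiberg, IAO basis) and the IAO charges.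

The optimised saddle point has C1-Hb at 1.67 Å and N9-Ha at 1.51 Å and Ha-Hb at 0.89 Å at the transition state. For the carbon-hydrogen contact, the forecast of 1.45 Å for C1-Hb came out 0.22 Å too short. The forecast of 1.05 Å for Ha-Hb came out 0.16 Å too long.

How far has each bond come? In shares of bond order, Ha-Hb stands at 43% of its change in bond order, N9-Ha stands at 35% of its change in bond order, and C1-Hb stands at 29% of its change in bond order. On the comparison of the breaking bond with the one to carbon: the blind forecast that Ha-Hb would be further along than C1-Hb at the transition state has the numbers leaning in its favour: they put Ha-Hb ahead, though not by enough on every measure for a firm call. Over the whole set, the three forming and breaking bonds have made 36% of their change in bond order on average at the transition state, and the saddle point is early.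

Now the energies. The calculation gives a barrier of 28.3 kcal/mol above the separate reactants. As to that height, the blind forecast of 38.0 kcal/mol for the barrier came out 9.7 kcal/mol too high. Comparing the two sides yields a -43.9 kcal/mol reaction energy. For the way back there is a reverse barrier above the product that comes to 72.2 kcal/mol.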